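Start with what sits where on the two left-hand molecules. In `FC(F)(F)[C:5]#[CH:3]`, trifluoropropyne, the trifluoromethyl group sits on C5 and a lone hydrogen on the terminal carbon C3, with the triple bond C3-C5 between them. In `c1ccc2c(c1)O[B:7]([Br:2])O2`, bromocatecholborane, the boron B7 carries the bromine Br2 and is tied into a ring through both oxygens of a catechol unit. The right-hand side is one molecule, `FC(F)(F)/[C:5](=[CH:3]/[B:7]1Oc2ccccc2O1)[Br:2]`, an alkenyl boronate ester of catechol with a bromine on the alkene.

As drawn, from left to right, this step is a haloboration of an alkyne, boron and the halogen adding to one side over four centres.

Now the bookkeeping, reading the labels across the arrow. The four centres are C3, C5, B7 and Br2. Two bonds are new on the right: C3-B7 forms at the terminal carbon, and C5-Br2 forms at the carbon bearing the trifluoromethyl group. One bond is gone: B7-Br2 breaks. At B7 the exchange is one for one, bromine out and C3 in. C3-C5 is drawn as a triple bond on the left and as a double bond on the right. Across that double bond, Br2 and B7 stand on the same side, and the trifluoromethyl group shares the other side with the hydrogen on C3. The atoms of both left-hand molecules all stand in the product, the right-hand side has no second species, and neither side carries a formal charge in the drawing.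

The geometries, the harmonic frequencies and the energies all come from one level, B3LYP-D3(BJ)/def2-SVP in the gas phase; each reaction energy is the difference between the separate, relaxed molecules of the two sides: what the product side has, less what the reactant side has; throughout this class two molecules become one. The electronic reaction energy of this step, -31.0 kcal/mol, becomes -28.4 kcal/mol with zero-point energy: the correction amounts to +2.6 kcal/mol. The correction is a change in zero-point energy, the energy that every vibration keeps even at absolute zero: two molecules end as one, so free motion has turned into further vibrations, and the product side holds more zero-point energy. Whatever the class, over 30,156 computed steps in which two molecules become one, the largest with 28 non-hydrogen atoms, the corrections have +4.5 kcal/mol as their median, and four in five of them lie from +3.4 kcal/mol to +5.6 kcal/mol; for a similar step of a class not counted here the rule by the count of molecules says: add 4.5 kcal/mol to its electronic reaction energy; margin 1.1 kcal/mol. That margin comes from the classes counted, most of them cycloadditions, and holds less often outside them. Within the class, over 87 counted steps, the correction has its median at +2.7 kcal/mol; +2.4 kcal/mol to +3.0 kcal/mol holds four of five; the step told here stands inside that range. To estimate the reaction energy with zero-point energy of a further step of this class, add 2.7 kcal/mol to its electronic reaction energy and allow a margin of 0.3 kcal/mol, and at least four in five of the counted corrections lie that near the median; what the margin covers is the correction's spread, not the error of a reaction energy. For this step the count of molecules alone leads to -26.5 kcal/mol, the calculation to -28.4 kcal/mol: a gap of 1.9 kcal/mol, outside the count's margin of 1.1 kcal/mol. By the class's median, -31.0 kcal/mol plus 2.7 kcal/mol, the estimate for this step is -28.3 kcal/mol: a gap of 0.1 kcal/mol to the computed -28.4 kcal/mol, inside the class's margin of 0.3 kcal/mol; the nearer estimate is the class's.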